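Look at the groups that sit on and next to the reacting atoms in `C/[C:3]([N:4]=[N+:7]=[N-:2])=[N:6]\c1cc(F)cc(F)c1>>C[c:3]1[n:4][n:7][n:2][n:6]1-c1cc(F)cc(F)c1`. The step drawn here, read from left to right, is an azide-tetrazole ring closure. What do you find on C3 in the reactant? You find a methyl group, the azide group through N4, and a double bond to N6. And on N6? It carries a difluorophenyl group, with both fluorines meta to the ring carbon bonded to N6. Now read the azide group from C3: N4 comes next, then N7 with a formal positive charge, then N2 at the end with a formal negative charge. What must form? You need one new bond, N6-N2, and it closes a five-membered ring of C3, N4, N7, N2 and N6. What changes at C3? C3-N4 rises to a double bond, and N6-C3 drops to a single bond; further along the azide group, N4-N7 also drops to a single bond. Where do the two formal charges go? The product as drawn has neither of them. What does N6 hold in that product? You can count three partners: C3, N2 and the ring carbon of the difluorophenyl group. The structures are the gas-phase ones throughout, and a solvent model is laid on them in single-point calculations; all barriers rest on electronic energies from B3LYP-D3(BJ)/def2-SVP; the zero of every barrier is the reactant at its lowest located minimum. This step's barrier is 14.8 kcal/mol in the gas phase and 14.3 kcal/mol in a conductor-like polarizable continuum model of acetonitrile: the change of medium shifts the barrier by -0.5 kcal/mol. Across the 414 steps counted in this class, the barrier shifts by a median of -1.2 kcal/mol, in eight of ten steps by -1.8 kcal/mol to -0.5 kcal/mol; this step belongs to those counted and lies at the upper edge of that span. When a further step of the class is taken up, the estimate of the barrier in the conductor-like model of acetonitrile is the value in the gas phase less 1.2 kcal/mol, plus or minus 0.7 kcal/mol, the farthest that the span runs from its median; no error of a continuum model is in that margin, only the spread of the shift; the margin of this class is larger than half of its median shift (0.7 kcal/mol against 1.2 kcal/mol): in eight of ten counted steps the barrier shifts the same way, by -1.8 kcal/mol at one end and -0.5 kcal/mol at the other. This step's barrier by the rule is 14.8 kcal/mol less 1.2 kcal/mol, which is 13.6 kcal/mol, beside 14.3 kcal/mol computed in the conductor-like model of acetonitrile; the two lie 0.7 kcal/mol apart, inside the margin; had nothing been taken off, only 0.5 kcal/mol would lie between the two: this step is served better without the rule.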